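`N#CC/[CH:6]=[CH:8]/[CH2:2][B:3](Cl)Cl>>N#CC[C@H:6]([CH:8]=[CH2:2])[B:3](Cl)Cl`

`COc1ccc(/[CH:6]=[CH:8]/[CH2:2][B:3](Cl)Cl)cc1>>COc1ccc([C@@H:6]([CH:8]=[CH2:2])[B:3](Cl)Cl)cc1`

The pair shown is made of two reactions of a single class: each time, from left to right as drawn, a 1,3-borotropic shift of an allylboron compound.

Same in both reactions: the atoms C6, C8, C2 and B3, with two chlorines on B3 and the varied group on C6. Left-hand side, for the cyanomethyl member and the 4-methoxyphenyl member alike: B3 is bonded to the methylene carbon C2, and C6 and C8 share a trans double bond. Right-hand side: B3 is bonded to C6, and C2 is a terminal methylene end, doubly bonded to C8. So the right-hand side has the new B3-C6 bond, and the B3-C2 bond is gone. C2-C8 rises to a double bond; C8-C6 drops to a single bond. C6 on the right-hand side carries four different substituents and is drawn with a defined configuration.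

One group differs. The cyanomethyl member has a methylene carbon bearing a cyano group; the 4-methoxyphenyl member has a benzene ring with a methoxy group opposite the point of attachment. On the left-hand side this group is attached to C6 as a carbon of the double bond; on the right-hand side it is attached to C6 as the carbon bearing B3. Either way it stands directly on an atom whose bonds change. The cyano group and the methoxy group stand further off, each separated from C6 by the rest of its group.

Neither the kind of energy nor the medium changes: each number is an electronic reaction energy in the gas phase; lower means more negative or less positive, and a lower member is named only where the two differ by more than 1.0 kcal/mol; either member's reaction energy is a difference between the reactant and the product, each at its lowest located minimum: right-hand side less left-hand side; at neither level is a structure relaxed again: reactants and products stand as optimised at B3LYP-D3(BJ)/def2-SVP.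

The cyanomethyl member has a reaction energy of 1.7 kcal/mol at B3LYP-D3(BJ)/def2-SVP, the 4-methoxyphenyl member one of 6.3 kcal/mol: the cyanomethyl member is lower in reaction energy by 4.6 kcal/mol.

Taken at ωB97M-V/def2-TZVP, the reaction energy is 2.2 kcal/mol in the cyanomethyl member's case and 4.6 kcal/mol in the 4-methoxyphenyl member's; the cyanomethyl member's reaction energy is the lower of the two, by 2.4 kcal/mol.

On paper, the 4-methoxyphenyl member's reaction forwards and the cyanomethyl member's backwards add up to an exchange, whose energy is the 4-methoxyphenyl member's reaction energy less the cyanomethyl member's.

From B3LYP-D3(BJ)/def2-SVP to ωB97M-V/def2-TZVP, +0.5 kcal/mol is the shift of the cyanomethyl member's reaction energy and -1.7 kcal/mol that of the 4-methoxyphenyl member's: the difference goes from +4.6 kcal/mol to +2.4 kcal/mol, a change of 2.2 kcal/mol.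

From 95 reactions of this class 130 pairs were formed and counted: a pair's difference changes by a median of 1.4 kcal/mol, against 0.8 kcal/mol for a reaction energy alone, both as sizes; in eight pairs out of ten the change is 2.2 kcal/mol or less; ranking is possible at B3LYP-D3(BJ)/def2-SVP for 105 pairs: at ωB97M-V/def2-TZVP the ranking comes out the same in 97, opposite in none, too close to call in 8; this pair is one of the pairs counted for the class.

Given a further pair from this class, take the difference as it stands at B3LYP-D3(BJ)/def2-SVP and use that value at ωB97M-V/def2-TZVP: eight pairs out of ten stay within 2.2 kcal/mol; the ranking is kept in 97 of 105 ranked pairs; single reaction energies are shifted no more than differences in this class: 0.8 kcal/mol against 1.4 kcal/mol in the median; whether either level is right in itself, these counts do not say.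

The rule, applied to this pair, misses by 2.2 kcal/mol, within the 2.2 kcal/mol allowed; the cyanomethyl member stays the lower member, at B3LYP-D3(BJ)/def2-SVP and at ωB97M-V/def2-TZVP.

How often such an estimate holds was counted on some computed cases of the class; for further cases it may hold less often.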